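`C[N+:8](=[CH2:2])[CH2-:4].COC(=O)C[C:5](C)=[CH2:9]`

The one thing that changes in this series is the group on C5, the substituted end of the alkene, and four groups go there: (methoxycarbonyl)methyl, propyl, cyclobutyl and 1,3-dioxolan-2-yl. Everything else stays put, including the methyl that C5 carries in all four alkenes and the dipole that they all meet.

The (methoxycarbonyl)methyl member, drawn out with its reacting atoms numbered, is `C[N+:8](=[CH2:2])[CH2-:4].COC(=O)C[C:5](C)=[CH2:9]>>COC(=O)C[C@:5]1(C)[CH2:4][N:8](C)[CH2:2][CH2:9]1`. The dipole is `C[N+:8](=[CH2:2])[CH2-:4]`: N8 stands in the middle with a positive charge and a double bond to C2, and C4 is the carbon with the negative charge. Its partner is `COC(=O)C[C:5](C)=[CH2:9]`, with a double bond between C5 and C9, and C9 is a plain methylene end. Reading across the arrow, two bonds form, C2-C9 and C4-C5. C2-N8 drops to a single bond, and C9-C5 drops to a single bond. The atoms N8, C2, C9, C5 and C4 end up in one saturated ring of five atoms, with the methyl still on N8. C5 is now a quaternary carbon that bears its methyl and the group under study. All four members make this same ring through the same two new bonds, and the atom labels carry over unchanged.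

What differs is attached directly to C5, at one of the two new bonds, C4-C5. C9, the other alkene carbon, carries hydrogens alone in every member. The remaining alkenes are `[CH2:9]=[C:5](C)CCC` for propyl, `[CH2:9]=[C:5](C)C1CCC1` for cyclobutyl and `[CH2:9]=[C:5](C)C1OCCO1` for 1,3-dioxolan-2-yl. Sorted by the atom bonded to C5, two groups reach it through a methylene carbon, (methoxycarbonyl)methyl and propyl, and two reach it through a ring carbon, cyclobutyl and 1,3-dioxolan-2-yl. Sorted by what else is on board, the (methoxycarbonyl)methyl group has its ester carbon on the methylene carbon bonded to C5, and the 1,3-dioxolan-2-yl group has two ring oxygens on the carbon bonded to C5. Propyl and cyclobutyl hold carbon and hydrogen alone.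

A chemist choosing among these alkenes has some plain questions. How high is the barrier for each one? Does the reaction energy go with it? How long are the new bonds at the transition state?

Unless something else is named, an energy here is an electronic energy at ωB97M-V/def2-TZVP on geometries from B3LYP-D3(BJ)/def2-SVP in the gas phase and a barrier is counted from the separated molecules. The members are compared by their endo transition states, and the exo ones are left out. Side by side, the calculation places the four alkenes in rising order of the barrier in electronic energy above the separated molecules at ωB97M-V/def2-TZVP//B3LYP-D3(BJ)/def2-SVP in the gas phase: the 1,3-dioxolan-2-yl member, -1.0 kcal/mol; the (methoxycarbonyl)methyl member, 0.8 kcal/mol; the cyclobutyl member, 2.1 kcal/mol, and the propyl member, 2.4 kcal/mol, about the same. The series spans a range of 3.4 kcal/mol between the lowest and the highest value of the barrier in electronic energy above the separated molecules at ωB97M-V/def2-TZVP//B3LYP-D3(BJ)/def2-SVP in the gas phase in the series.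

Now the reaction energies. For the overall step, the computed values stand in rising order of the reaction energy in electronic energy between the separate, relaxed molecules of the two sides at ωB97M-V/def2-TZVP//B3LYP-D3(BJ)/def2-SVP in the gas phase: the 1,3-dioxolan-2-yl member, -75.5 kcal/mol, and the (methoxycarbonyl)methyl member, -75.2 kcal/mol, about the same; the cyclobutyl member, -72.5 kcal/mol, and the propyl member, -72.0 kcal/mol, about the same. Does the reaction energy go along with the barrier here? Among the four members, in every pair that differs in both, the lower barrier in electronic energy above the separated molecules at ωB97M-V/def2-TZVP//B3LYP-D3(BJ)/def2-SVP in the gas phase goes with the lower reaction energy between the separate, relaxed molecules of the two sides; in one further pair the barrier differs though the reaction energy does not.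

On to the geometry at the transition state. C4-C5 is the new bond on the carbon that bears the varied group. Its distance comes out in rising order of the length of C4-C5 at the transition state: the cyclobutyl member, 2.49 Å, and the propyl member, 2.49 Å, and the (methoxycarbonyl)methyl member, 2.51 Å, about the same; the 1,3-dioxolan-2-yl member, 2.58 Å. Inside a single member, the two new bonds can be set beside each other. C4-C5 at the transition state of the 1,3-dioxolan-2-yl member, 2.58 Å, is longer than C2-C9, 2.50 Å. C2-C9 at the transition state of the cyclobutyl member, 2.49 Å, and C4-C5, 2.49 Å, are about the same.

Distance is one measure of a new bond. Bond orders are Wiberg bond orders in the IAO basis, at B3LYP-D3(BJ)/def2-SVP. On that scale, how far has each new bond come? The transition state is early in all four members. C2-C9 has covered 23% of the way to its product bond order at the transition state of the (methoxycarbonyl)methyl member, and C4-C5 has covered 22% of the way to its product bond order. The propyl member has its own pair: C2-C9 has covered 24% of the way to its product bond order at the transition state of the propyl member, and C4-C5 has covered 23% of the way to its product bond order. Turning to the cyclobutyl member, C2-C9 has covered 26% of the way to its product bond order at the transition state of the cyclobutyl member, and C4-C5 has covered 25% of the way to its product bond order. The last alkene gives its own pair as well: C2-C9 has covered 20% of the way to its product bond order at the transition state of the 1,3-dioxolan-2-yl member, and C4-C5 has covered 18% of the way to its product bond order. C2-C9 and C4-C5 are about equally far along at the transition state of the 1,3-dioxolan-2-yl member.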